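Two bonds have to be made and none broken outright in `C/[N+:3]([CH2-:8])=[CH:6]/C#N.CC[C:1]#[CH:9]>>CC[C:1]1=[CH:9][CH2:8][N:3](C)[C@H:6]1C#N`: C6-C1 and C8-C9 are the new ones.

Which atoms carry these bonds? One partner, the azomethine ylide `[CH2-:8]/[N+:3](C)=[CH:6]\C#N`, offers a chain of three atoms, C8, N3 and C6. C8 is a methylene end with a formal negative charge. N3 bears the formal positive charge and a methyl group. C6 holds one hydrogen and the cyano group, and it is drawn with a double bond to N3. The other partner, the terminal alkyne `[CH:9]#[C:1]CC`, offers its two triply bonded carbons: C1 carries the ethyl group and C9 carries the hydrogen.

Which end is joined to which? As drawn, C6 with its cyano group is joined to C1 with its ethyl group, and the methylene carbon C8 is joined to C9. The two carbons with substituents thus become neighbours, and the ends of the chain are tied to the two ends of the alkyne.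

What comes out? In the product `CC[C:1]1=[CH:9][CH2:8][N:3](C)[C@H:6]1C#N` five atoms are closed into a ring: N3, C8, C9, C1 and C6.

What has become of the multiple bonds and the charges? C1-C9 drops to a double bond, and that double bond lies in the ring, with the ethyl group still on C1 and the hydrogen still on C9. N3 is neutral in the product, with three single bonds: to C8, to C6 and to the methyl carbon. Neither formal charge of the ylide remains. C6 is now a stereocentre, drawn as one enantiomer, with its hydrogen, its cyano group, N3 and C1 around it.

Both new bonds belong to the same step, so there is one saddle point to ask about. How high is it?

Energies are electronic, at B3LYP-D3(BJ)/def2-SVP; the barrier is counted from the complex of the two partners; each number in a solvent rests on single points at the gas-phase geometries and is set against the gas phase; 0.5 kcal/mol or less counts as about the same. The calculation gives a barrier of 7.5 kcal/mol in the gas phase.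

With the conductor-like model, acetonitrile raises the barrier by 1.2 kcal/mol; toluene raises it by 0.7 kcal/mol. With SMD, acetonitrile raises the barrier by 1.4 kcal/mol; toluene raises it by 0.8 kcal/mol. For each solvent the two continuum models, the conductor-like one and SMD, give barriers within 0.5 kcal/mol of each other.

The charges are IAO charges. The labelled atoms are C1 and C9 of the alkyne and C6, N3 and C8 of the ylide: C6-C1 and C8-C9 form, and C1-C9 drops to a double bond. At the transition state the labelled atoms bear 0.15 e less charge, signs aside, than at the reactant end of the path. Of every 100 steps computed alike whose labelled atoms bear over 0.10 e less charge, signs aside, at the transition state, acetonitrile in the conductor-like model lowers the barrier in 31, leaves it about the same in 36 and raises it in 33: this step is one of the 33 with the higher barrier; in SMD acetonitrile raises this step's barrier.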